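A: Both sides of this step carry the same bonds, the same two stereocentres and the same drawing: `c1(ccc(cc1)[C@@H]1c2[c:6]([n:1](-[c:8]3[c:3]([CH2:9]CC)ccc[cH:2]3)[n:7]c2C)[NH:4]C([C@H](C)S1)=O)Oc1ccccc1`

B: The moving part is N1-C8, which joins the pyrazole through its ring nitrogen N1 to the benzene ring at C8. The motion is the passage of two joined aromatic rings through one plane.

A: The benzene ring also carries a propyl chain, and the pyrazole is fused to a ring holding sulfur and an amide. Where do the geometries and energies come from?

B: The source of both geometries and energies is OrbMol v2, which is a neural network potential.

A: First comes the forecast, made blind from the drawing and the motion.

B: The forecaster reasoned that the partners on both rings beside the axis would hold the start strongly twisted, with conjugation largely given up. It thought H4 might lean weakly towards the face of the benzene ring and favour that geometry a little further. It judged this crossing the easier one, since the propyl group slides past N7, which has only a lone pair, and the first methylene can turn its hydrogens away. It placed the harder contact at H2 against the amide nitrogen and H4, relieved by in-plane splaying of N1-C8 and slight pyramidalisation at the amide nitrogen, with the rigid fused ring limiting how far that substituent could bend. It counted regained conjugation in the flat form as repaying a little of the cost. It therefore looked for a moderate barrier, well above that of a simple phenylpyrazole and far below the crossing that forces propyl past the amide.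

A: Which atoms meet during the turn?

B: Next to the axis, N7 is bare, C6 belongs to a fused ring, C2 bears a hydrogen and C3 bears a methylene carbon. At the top C6 faces C2 and N7 faces C3.

A: How does the turn run?

B: The twist about N1-C8 is about 60° at the outset, 3° at the top and about 60° at the finish. At the top the dihedral angle C6-N1-C8-C3 comes to 177°. The guess of 70° for the twist at the start was about 10° too wide.

A: What do the contacts and the axis read?

B: Where C6 passes C2, the nearest approach is H4···H2 at 2.06 Å. Where N7 passes C3, the nearest approach is N7···H9 at 2.29 Å. At the top N1-C8 comes to 1.44 Å; it is 1.43 Å at the outset and 1.42 Å at the finish. The angle N7-N1-C8 reads 120° at the top, against 122° at the outset and 122° at the finish.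

A: What does the crossing cost?

B: Energies are gas-phase electronic energy, measured from the first minimum, where nothing else is named. The path crosses a saddle point 8.6 kcal/mol above the start in electronic energy. The path began from one initial conformer.

A: And with heat and entropy counted?

B: The same crossing carries 10.0 kcal/mol as the free energy of activation at 298 K (Grimme's treatment of low modes). On the barrier in electronic energy the forecaster gave 9.5 kcal/mol, which is 0.9 kcal/mol too high.

A: How do the two ends compare?

B: The end minus the start comes to 0.4 kcal/mol in electronic energy, and the two count as level. In free energy at 298 K, end minus start is 0.4 kcal/mol.

A: What stands behind those energies?

B: The potential was built to copy ωB97M-V with def2-TZVPD.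

A: What lies outside this path?

B: Only this passage was computed, not the one that brings C6 past C3.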